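`O=c1o[cH:5][cH:1][cH:4][c:7]1Cl.C1CC1[C:6]#[CH:2]`

Reading the drawing: on the pyrone ring, C7 carries the chlorine and sits next to the carbonyl carbon, while C5 carries one hydrogen and is bonded to the ring oxygen. On the alkyne, C6 carries the cyclopropyl group and C2 is the terminal carbon with its one hydrogen. The step as drawn: `O=c1o[cH:5][cH:1][cH:4][c:7]1Cl.C1CC1[C:6]#[CH:2]>>O=C1O[C@H:5]2[CH:1]=[CH:4][C@:7]1(Cl)[C:6](C1CC1)=[CH:2]2`. The step drawn here, read from left to right, is a Diels-Alder reaction of a 2-pyrone with an alkyne. Two bonds form, C7-C6 and C5-C2, so the chlorine-bearing carbon joins the cyclopropyl-bearing carbon, and the carbon on the ring oxygen joins the terminal alkyne carbon. In the drawn product, C4-C1 rises to a double bond, C7-C4 and C1-C5 drop to single bonds, and C6-C2 drops from a triple to a double bond. C5, C1, C4, C7, C6 and C2 now make a six-membered ring of carbons, and the ester group bridges C7 and C5.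

The saddle point and the minima on both sides were optimised at B3LYP-D3(BJ)/def2-SVP in the gas phase; every other level here is a single point on those geometries. Open questions for later me: how high is the barrier at the geometry's own level, what does each other level give for this saddle point, and how far does each number lie from the first?

For these notes, energies are given in electronic energy at B3LYP-D3(BJ)/def2-SVP in the gas phase, unless something else is named, and a barrier is counted from the separated molecules. The calculation has a 14.5 kcal/mol barrier at B3LYP-D3(BJ)/def2-SVP in the gas phase, in electronic energy, above the separated molecules. Across the whole step comes a -36.5 kcal/mol reaction energy at B3LYP-D3(BJ)/def2-SVP in the gas phase, in electronic energy, between the separate, relaxed molecules of the two sides.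

Next in line is a second level. Here the step has a 17.2 kcal/mol barrier at M06-2X/6-31G(d)//B3LYP-D3(BJ)/def2-SVP in the gas phase, in electronic energy, above the separated molecules. The two sides of the step are separated by a -40.1 kcal/mol reaction energy at M06-2X/6-31G(d)//B3LYP-D3(BJ)/def2-SVP in the gas phase, in electronic energy, between the separate, relaxed molecules of the two sides. Going from B3LYP-D3(BJ)/def2-SVP to M06-2X/6-31G(d)//B3LYP-D3(BJ)/def2-SVP, in electronic energy in the gas phase, raises the barrier, counted from the separated molecules, by 2.7 kcal/mol.

Now the basis set changes. This single point yields an 18.6 kcal/mol barrier at M06-2X/6-311+G(d,p)//B3LYP-D3(BJ)/def2-SVP in the gas phase, in electronic energy, above the separated molecules. For the whole step it yields a -36.9 kcal/mol reaction energy at M06-2X/6-311+G(d,p)//B3LYP-D3(BJ)/def2-SVP in the gas phase, in electronic energy, between the separate, relaxed molecules of the two sides. Going from B3LYP-D3(BJ)/def2-SVP to M06-2X/6-311+G(d,p)//B3LYP-D3(BJ)/def2-SVP, in electronic energy in the gas phase, raises the barrier, counted from the separated molecules, by 4.1 kcal/mol.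

Last comes another functional in that same basis set. The saddle point now carries a 20.9 kcal/mol barrier at ωB97X-D/6-311+G(d,p)//B3LYP-D3(BJ)/def2-SVP in the gas phase, in electronic energy, above the separated molecules. The step as a whole carries a -37.8 kcal/mol reaction energy at ωB97X-D/6-311+G(d,p)//B3LYP-D3(BJ)/def2-SVP in the gas phase, in electronic energy, between the separate, relaxed molecules of the two sides. Going from B3LYP-D3(BJ)/def2-SVP to ωB97X-D/6-311+G(d,p)//B3LYP-D3(BJ)/def2-SVP, in electronic energy in the gas phase, raises the barrier, counted from the separated molecules, by 6.4 kcal/mol.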